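At the saddle point of the step drawn below, how much of the bond change has already taken place? The step is drawn as `C[B@H-:4](c1cccc([N+](=O)[O-])c1)[N+:8](C)=[CH2:3]>>C[B:4](c1cccc([N+](=O)[O-])c1)[N:8](C)[CH3:3]`. As drawn, from left to right, this step is a hydride shift from boron to carbon in the Lewis adduct of a borane and an imine. The step starts from the Lewis adduct of the borane and the imine, and the B-N bond stays; the saddle point and the path are computed here for that adduct alone, in the gas phase.

In the reactant, boron, B4, is bonded to a methyl group, to a phenyl ring with a nitro group meta to boron, to H4 and to N8, and it bears the formal negative charge. N8 bears the formal positive charge, a methyl group and a double bond to the methylene carbon C3. In the product, the former H4 is bonded to C3, which is now a methyl group, and neither B4 nor N8 has a formal charge. The bond H4-C3 forms, B4-H4 breaks, and C3-N8 drops to a single bond. B4-N8 is drawn single on both sides. B4 and C3 are both bonded to N8, so H4 moves between two neighbours of the same atom.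

How long are the forming and the breaking bond at the saddle point? The optimised structure has H4-C3 at 1.88 Å and B4-H4 at 1.27 Å at the transition state. The reference values are B4-H4 at 1.23 Å at the reactant end of the path and H4-C3 at 1.09 Å at the product end of the path. What motion carries the structure across the saddle point? The calculation finds a single imaginary frequency of 342i cm-1, and of the stretching of the two forming and breaking bonds in the imaginary mode, H4-C3 makes up 98%.

How far have the bonds changed? Charges are IAO charges and bond orders are Wiberg bond orders in the IAO basis, at B3LYP-D3(BJ)/def2-SVP. The two bonds to H4 stand as H4-C3 with a bond order of 0.12 at the transition state and B4-H4 with a bond order of 0.75. In terms of progress, H4-C3 has covered 12% of the way to its product bond order, and B4-H4 has covered 20% of the way to its product bond order. The two bonds of N8 in the question appear as C3-N8 with a bond order of 1.51 and B4-N8 with a bond order of 0.59. Where, then, does the saddle point lie between reactant and product? On average the two forming and breaking bonds stand at 16% of their change in bond order, and the saddle point is early. Along the whole route, the path runs in one stage.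

Does charge shift among the reacting atoms on the way to the saddle point? For the migrating hydrogen the computed values are H4 with a charge of -0.04 e at the reactant end of the path and H4 with a charge of 0.01 e at the transition state. Boron appears as B4 with a charge of -0.04 e at the reactant end of the path and B4 with a charge of 0.05 e at the transition state. The receiving carbon appears as C3 with a charge of -0.06 e at the reactant end of the path and C3 with a charge of 0.00 e at the transition state.

How high is the saddle point, and where does the step end? Unless something else is named, an energy here is an electronic energy at B3LYP-D3(BJ)/def2-TZVP on geometries from B3LYP-D3(BJ)/def2-SVP in the gas phase and a barrier is counted from the minimum at the reactant end of the path. The calculation gives a 30.9 kcal/mol barrier at B3LYP-D3(BJ)/def2-TZVP//B3LYP-D3(BJ)/def2-SVP in the gas phase, in electronic energy, above the minimum at the reactant end of the path. The step closes with a reaction energy of -30.0 kcal/mol at B3LYP-D3(BJ)/def2-TZVP//B3LYP-D3(BJ)/def2-SVP in the gas phase, in electronic energy, between the minima at the two ends of the path.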